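In `CC(C)/[N:3]=[C:5](\C)[N-:9][N+:8]#[C:6]c1ccccc1Cl>>CC(C)[n:3]1[c:5](C)[n:9][n:8][c:6]1-c1ccccc1Cl`, C6 carries an ortho-chlorophenyl group and is triply bonded to N8, while N3, at the other end of the chain, carries an isopropyl group and is doubly bonded to C5. C5, which stands between N3 and N9, carries a methyl group. N8 bears a formal positive charge and N9 a formal negative charge, and these two nitrogens are bonded to each other. The atoms N3, C5, N9, N8 and C6 form an open chain in the reactant. In the product the same five atoms make up a five-membered ring, with the isopropyl group on N3, the methyl group on C5 and the ortho-chlorophenyl group on C6, and neither formal charge remains. One bond is drawn as new: C6-N3 forms, and it joins the two ends of the chain. The step drawn here, read from left to right, is a ring closure of an N-imidoyl nitrile imine to a 4H-1,2,4-triazole.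

The drawings carry no energies. How high is the barrier on the way from the open chain to the ring, how far does that number differ from one level of theory to another, and what does the reaction energy come to at each of them? The saddle point and the minima on both sides were optimised at B3LYP-D3(BJ)/def2-SVP; every other level in this discussion is a single point on those geometries. The setting, unless another is named: electronic energy, B3LYP-D3(BJ)/def2-SVP, the gas phase, with a barrier measured from the reactant at its lowest located minimum.

Two of the other levels differ from the geometry's own in basis set alone. The calculation shows that in electronic energy in the gas phase, the change from B3LYP-D3(BJ)/def2-SVP to B3LYP-D3(BJ)/6-31G(d)//B3LYP-D3(BJ)/def2-SVP lowers the barrier, counted from the reactant at its lowest located minimum, by 1.4 kcal/mol. For the next basis set, the computed result is that in electronic energy in the gas phase, the change from B3LYP-D3(BJ)/def2-SVP to B3LYP-D3(BJ)/def2-TZVP//B3LYP-D3(BJ)/def2-SVP moves the barrier, counted from the reactant at its lowest located minimum, by 0.1 kcal/mol: the two values count as about the same. The last level changes functional and basis set at once. There, the calculation finds that in electronic energy in the gas phase, the change from B3LYP-D3(BJ)/def2-SVP to M06-2X/6-311+G(d,p)//B3LYP-D3(BJ)/def2-SVP moves the barrier, counted from the reactant at its lowest located minimum, by 1.0 kcal/mol: the two values count as about the same.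

Now the barriers themselves, in the same order. Forming C6-N3 meets, in the calculation, a barrier that comes to 5.0 kcal/mol above the reactant at its lowest located minimum, in electronic energy at B3LYP-D3(BJ)/def2-SVP in the gas phase. The first single point gives a barrier that comes to 3.6 kcal/mol above the reactant at its lowest located minimum, in electronic energy at B3LYP-D3(BJ)/6-31G(d)//B3LYP-D3(BJ)/def2-SVP in the gas phase. The second gives a barrier that comes to 4.9 kcal/mol above the reactant at its lowest located minimum, in electronic energy at B3LYP-D3(BJ)/def2-TZVP//B3LYP-D3(BJ)/def2-SVP in the gas phase. The third gives a barrier that comes to 6.0 kcal/mol above the reactant at its lowest located minimum, in electronic energy at M06-2X/6-311+G(d,p)//B3LYP-D3(BJ)/def2-SVP in the gas phase.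

The reaction energies stand in the same order of levels. From the open chain to the ring, the calculation finds a -53.8 kcal/mol reaction energy between the reactant and the product, each at its lowest located minimum, in electronic energy at B3LYP-D3(BJ)/def2-SVP in the gas phase. Next comes a -55.5 kcal/mol reaction energy between the reactant and the product, each at its lowest located minimum, in electronic energy at B3LYP-D3(BJ)/6-31G(d)//B3LYP-D3(BJ)/def2-SVP in the gas phase. The following single point brings a -51.9 kcal/mol reaction energy between the reactant and the product, each at its lowest located minimum, in electronic energy at B3LYP-D3(BJ)/def2-TZVP//B3LYP-D3(BJ)/def2-SVP in the gas phase. The last one brings a -60.2 kcal/mol reaction energy between the reactant and the product, each at its lowest located minimum, in electronic energy at M06-2X/6-311+G(d,p)//B3LYP-D3(BJ)/def2-SVP in the gas phase.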